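The question is this: for the step `C[CH2:4][C:3](=O)[N:5]=[C:1]=N>>[H]/N=[C:1](\[N:5]=[C:3]=O)[CH2:4]C`, what is the barrier, how much does it depend on the kind of calculation, and what margin belongs on a next step of its class?

C4-C1 has to be made and C4-C3 has to be broken; C3-N5 rises to a double bond and N5-C1 drops to a single bond. The steps of its class are taken from two public data sets and computed anew: those in which the same pattern of bonds between the same elements forms, breaks and changes in order.

The reactant is an acyl carbodiimide. C3 is the carbonyl carbon of a propanoyl group: it bears the oxygen, it is joined to the methylene carbon C4 of the ethyl group, and it is singly bonded to N5. N5 is doubly bonded to C1. C1 is the central carbon of the carbodiimide unit, and its second double bond goes to the terminal nitrogen, which bears one hydrogen. C1 therefore has two nitrogens as its neighbours and carries no carbon group in the reactant. C4 is the atom that changes partner. It bears two hydrogens and the methyl group, and these stay on it throughout. C3 and C1 are both neighbours of N5, and the ethyl group passes from C3 to C1 across that nitrogen. At the saddle point, C4, C3, N5 and C1 form a ring of four atoms. The oxygen stays doubly bonded to C3, and the terminal nitrogen keeps its hydrogen and its double bond to C1. The product is an imidoyl isocyanate: C3 is now the carbon of an isocyanate group, bearing N5 and the oxygen alone, and C1 now bears the ethyl group beside N5 and the imine nitrogen.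

Geometries from B3LYP-D3(BJ)/def2-SVP; on them electronic energies in the gas phase, barriers from the minimum at the reactant end of the path. From M06-2X/def2-TZVP to ωB97M-V/def2-TZVP this step's barrier goes from 70.6 kcal/mol to 69.7 kcal/mol: by -0.9 kcal/mol. Eight of ten of the 135 steps of its class computed alike show a move between -1.7 kcal/mol and +2.5 kcal/mol, with a median of +0.7 kcal/mol: this step lies inside that span. In eight of ten or more of these steps the class's median, added to the barrier at M06-2X/def2-TZVP, gave the barrier at ωB97M-V/def2-TZVP to within 2.4 kcal/mol: on a next step of the class computed alike allow for that much. On this step itself 70.6 kcal/mol with the median added gives 71.3 kcal/mol, 1.6 kcal/mol from the 69.7 kcal/mol at ωB97M-V/def2-TZVP: within that allowance; taken as it is, the barrier at M06-2X/def2-TZVP misses that at ωB97M-V/def2-TZVP by 0.9 kcal/mol; this step is one of the 135 steps counted.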